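Notes on a pair, the 2-thienyl member `CCC[C:3]#[N+:4][S-:7].c1csc([CH:1]=[CH2:2])c1>>CCC[C:3]1=[N:4][S:7][CH2:2][C@@H:1]1c1cccs1` and the formyl member `CCC[C:3]#[N+:4][S-:7].O=C[CH:1]=[CH2:2]>>CCC[C:3]1=[N:4][S:7][CH2:2][C@H:1]1C=O`.

One class holds both reactions shown: taken from left to right as drawn, either one is a 1,3-dipolar cycloaddition of a nitrile sulfide to an alkene.

One change separates the two: the group on C1 is a 2-thienyl ring in the 2-thienyl member and a formyl group in the formyl member. On the left-hand side, both members start from the same nitrile sulfide: a propyl chain on C3, a triple bond C3-N4, and S7 on N4, with a formal plus charge on N4 and a formal minus charge on S7. Its partner is a terminal alkene with the double bond C1-C2 and a methylene end at C2. The right-hand side of each member is one neutral molecule containing a five-membered ring. Walking round that ring: C3, N4, S7, C2, C1, and back to C3. Two bonds form, C3-C1 and S7-C2. C1-C2 drops to a single bond, and C3-N4, triple on the left, is drawn double on the right. Both formal charges are gone. The changed group sits directly on C1, an atom whose bonds change, on both sides: an alkene carbon on the left, a ring carbon bonded to C2 and C3 on the right. The 2-thienyl group is attached through a ring carbon next to its sulfur, the formyl group through its carbonyl carbon.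

Neither the kind of energy nor the medium changes: each number is an electronic reaction energy in the gas phase; a difference of 1.0 kcal/mol or less is too close to call; above that, the lower reaction energy is the more negative or less positive one; the structures of reactants and products were optimised once, at B3LYP-D3(BJ)/def2-SVP, and both levels use them; a reaction energy is, for both members, the difference between the separate, relaxed molecules of the two sides, left-hand side subtracted from right-hand side.

For the reaction energy at B3LYP-D3(BJ)/def2-SVP the calculation returns -40.8 kcal/mol for the 2-thienyl member and -40.1 kcal/mol for the formyl member: too close to call, the difference being 0.7 kcal/mol.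

The 2-thienyl member has a reaction energy of -48.4 kcal/mol at ωB97M-V/def2-TZVP, the formyl member one of -46.7 kcal/mol, so that the 2-thienyl member lies 1.7 kcal/mol lower.

The formyl member's reaction energy less the 2-thienyl member's equals the energy of an exchange on paper, in which the formyl member's reaction runs forwards and the 2-thienyl member's backwards.

As the level changes, the 2-thienyl member's reaction energy shifts by -7.6 kcal/mol, the formyl member's by -6.6 kcal/mol; the difference was +0.7 kcal/mol and becomes +1.7 kcal/mol: a change of 1.0 kcal/mol.

From 621 reactions of this class 1,131 pairs were formed and counted: this change of level shifts a reaction energy by 7.4 kcal/mol and the difference within a pair by 0.5 kcal/mol, median sizes; in eight pairs out of ten the difference changes by at most 1.1 kcal/mol; of 879 pairs with a lower member at B3LYP-D3(BJ)/def2-SVP, that member is still the lower at ωB97M-V/def2-TZVP in 798, the other one in none, and the call is too close in 81; this pair was itself counted.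

For a pair of the class that was not counted, the difference at ωB97M-V/def2-TZVP can be put equal to the one at B3LYP-D3(BJ)/def2-SVP, a rule that is off by 1.1 kcal/mol or less eight times out of ten; the lower member stays the lower in 798 of 879 pairs that can be ranked; for a single reaction energy the median shift is 7.4 kcal/mol, two times the difference's 0.5 kcal/mol or more; the counts compare one setting with the other and give no verdict on either level.

For this pair the rule is off by 1.0 kcal/mol, a miss within the 1.1 kcal/mol that covers eight pairs in ten; at B3LYP-D3(BJ)/def2-SVP no lower member can be named, while at ωB97M-V/def2-TZVP the 2-thienyl member lies lower.

How often such an estimate holds was counted on some computed cases of the class; for further cases it may hold less often.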